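Notes to self, acyl shift with ring closure. Start from the bonds. In `N[C:1](C[NH:9][C:3](=O)O)=[O:5]>>N[C@@:1]1([O:5][C:3](=O)O)C[NH:9]1` the reactant `N[C:1](C[NH:9][C:3](=O)O)=[O:5]` carries an amide at C1 and a carbamic acid group at C3, and N9 is the nitrogen that holds C3. Going to the product `N[C@@:1]1([O:5][C:3](=O)O)C[NH:9]1`, N9-C1 forms and C3-O5 forms, while N9-C3 breaks. C1-O5 is drawn double in the reactant and drops to a single bond in the product. So the acid carbon C3 moves from nitrogen to oxygen, and N9 closes onto C1. The product drawing has a three-membered ring made of C1, the methylene carbon and N9. The reacting atoms N9, C1, O5 and C3 form a ring of four atoms at the transition state. Which other reactions change the same bonds, and what do they say about the height of this barrier before the case itself is looked at?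

The members of the class share this much: N9-C1 and C3-O5 form, N9-C3 breaks, and C1-O5 changes its bond order, from one reactant molecule, in the RGD1 data set, computed anew at B3LYP-D3(BJ)/def2-SVP. Nothing else is shared by rule. The numbers of the class are counted over the 33 reactions of this class from the RGD1 data set that we have computed anew, each with a path of our own that joins its two ends.

Before leaning on such a card I want to know how close it comes for its own reactions. For the conventions: what follows is electronic energy at ωB97M-V/def2-TZVP on geometries from B3LYP-D3(BJ)/def2-SVP in the gas phase wherever nothing else is named, with each barrier counted from the minimum at the reactant end of the path. The test over the card's own set leaves a mean absolute error of 6.2 kcal/mol for the card's own estimate of the barrier in electronic energy (the median of the other members), each member left out in turn.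

Now the anchor. The card has a median barrier of the class of 67.8 kcal/mol in electronic energy above the minimum at the reactant end of the path. The upper end of the spread is marked by a 90th-percentile barrier of the class of 78.5 kcal/mol. On the product side the card has a median reaction energy of the class of 32.7 kcal/mol in electronic energy.

What does that give for my molecule? Here the class card's estimate of 67.7 kcal/mol for the barrier in electronic energy above the minimum at the reactant end of the path at ωB97M-V/def2-TZVP//B3LYP-D3(BJ)/def2-SVP in the gas phase, made without this reaction, came out 13.3 kcal/mol too low.

The case's own energies come next. The path through the saddle point has a barrier of 81.0 kcal/mol in electronic energy above the minimum at the reactant end of the path at ωB97M-V/def2-TZVP//B3LYP-D3(BJ)/def2-SVP in the gas phase. From end to end the calculation finds a reaction energy of 50.4 kcal/mol in electronic energy between the minima at the two ends of the path at ωB97M-V/def2-TZVP//B3LYP-D3(BJ)/def2-SVP in the gas phase. Where on the path does the saddle point lie? For wording on progress, by bond order is meant the Wiberg bond order in the IAO basis, at B3LYP-D3(BJ)/def2-SVP. On that footing, the saddle point is late.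

Lengths last, bond by bond, card against case. How long are the class's bonds at their saddle points? For the closing nitrogen-carbon bond the card has a median N9-C1 length of 1.49 Å at the transition states of the class and a 90th-percentile N9-C1 length of 1.60 Å. For the breaking bond it has a 90th-percentile N9-C3 length of 1.91 Å.

Then the card's length estimates for this reaction. For the ring-closing bond, the class card's estimate of 1.49 Å for N9-C1 at the transition state, made without this reaction, came out 0.49 Å too short. For the new bond from the acid carbon to oxygen, the class card's estimate of 1.82 Å for C3-O5 at the transition state, made without this reaction, came out 0.35 Å too long. For the bond that is given up, the class card's estimate of 1.72 Å for N9-C3 at the transition state, made without this reaction, came out 0.33 Å too short. The optimised saddle point itself has lengths of 1.98 Å for N9-C1 and 1.47 Å for C3-O5 and 2.05 Å for N9-C3 at the transition state.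

Which of the two new bonds has come further there? Between these two, at the transition state, N9-C1 is less advanced than C3-O5. And how does the new bond at C3 stand against the old one at the same carbon? By the same count, C3-O5 and N9-C3 are about equally far along at the transition state.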